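`[N-:7]=[N+:6]=[O:9].C[C:8]#[C:5]Cc1ccccc1`

What happens between the two sides of this step, and how far is its reaction energy corrected?

Start with the ring in which the bonds change: it has five atoms, O9, N6, N7, C5 and C8, and it closes in this reaction: `[N-:7]=[N+:6]=[O:9].C[C:8]#[C:5]Cc1ccccc1>>C[c:8]1[o:9][n:6][n:7][c:5]1Cc1ccccc1`. The step drawn here, read from left to right, is a 1,3-dipolar cycloaddition of nitrous oxide to an alkyne.

On the left stand two separate molecules. Nitrous oxide is an open chain of three atoms, N7, N6 and O9, drawn with a double bond on each side of N6; N6 carries a formal positive charge and N7 a formal negative one. The alkyne has its triple bond between C8 and C5. A methyl group sits on C8, and a benzyl group, a methylene carbon bearing a phenyl ring, sits on C5. On the right stands one molecule, an oxadiazole, and it bears no formal charge. Two bonds are new there: O9-C8 joins the oxygen end of the chain to the methyl-bearing carbon, and N7-C5 joins the nitrogen end to the benzyl-bearing carbon. None of the drawn bonds breaks. C8-C5 is a triple bond on the left and a ring bond on the right, and the two bonds of the chain, O9-N6 and N6-N7, are ring bonds there as well.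

Both reaction energies are differences between the separate, relaxed molecules of the two sides, product side less reactant side; geometries, harmonic frequencies and energies are all computed at B3LYP-D3(BJ)/def2-SVP in the gas phase; in this class two molecules become one. This step's reaction energy is -46.0 kcal/mol in electronic energy and -42.6 kcal/mol with zero-point energy: a correction of +3.4 kcal/mol. The correction is a change in zero-point energy, the energy that every vibration keeps even at absolute zero: where two molecules join, part of their translation and rotation turns into new vibrations, which add to the product side's zero-point energy. Whatever the class, over 22,029 computed steps in which two molecules become one, the largest with 28 non-hydrogen atoms, the middle one of the corrections is +4.5 kcal/mol; four in five stay between +3.4 kcal/mol and +5.6 kcal/mol; for a step whose class is not counted, that gives: electronic reaction energy plus 4.5 kcal/mol, margin 1.1 kcal/mol. That margin comes from the classes counted, most of them cycloadditions, and holds less often outside them. Counting this class alone, 56 steps give a median correction of +3.5 kcal/mol, four in five between +3.2 kcal/mol and +3.9 kcal/mol; the step told here stands inside that range. For a further step of the class: add 3.5 kcal/mol to its electronic reaction energy to obtain the one with zero-point energy; margin 0.4 kcal/mol, as far as that range reaches from the median; a margin here is on the correction alone, not on the reaction energy's own accuracy. On this step, by the count of molecules alone, -46.0 kcal/mol plus 4.5 kcal/mol gives -41.5 kcal/mol, 1.1 kcal/mol from the computed -42.6 kcal/mol: inside the count's margin of 1.1 kcal/mol. The class's rule yields -46.0 kcal/mol plus 3.5 kcal/mol, that is -42.5 kcal/mol, and leaves 0.1 kcal/mol to the computed -42.6 kcal/mol: inside the class's margin of 0.4 kcal/mol; of the two the class's rule lands nearer.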